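Let me start with the bonds. In `C/[N:5]=[CH:7]/[O:4][c:8]1cccc(-c2ncco2)c1>>C[N:5]([CH:7]=[O:4])[c:8]1cccc(-c2ncco2)c1`, C8-N5 forms and C8-O4 breaks. That is the exchange at the aryl carbon: C8 holds O4 on the left and N5 on the right. I check the rest of the chain. On the left, N5 carries the methyl group and a double bond to C7, and C7 holds O4 by a single bond. On the right, O4-C7 rises to a double bond and C7-N5 drops to a single bond. N5 then carries three carbons: the methyl carbon, C7 and C8. C7 keeps its hydrogen. The five-membered ring with its nitrogen and oxygen stands on the aryl ring on both sides, unchanged as drawn. The step drawn here, read from left to right, is a Chapman rearrangement.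

Now the energy. The saddle point and the minima on both sides were optimised at B3LYP-D3(BJ)/def2-SVP. Every other level is a single point on those structures. The setting, unless another is named: electronic energy, B3LYP-D3(BJ)/def2-SVP, the gas phase, with a barrier measured from the reactant at its lowest located minimum. Three questions are open. How high is the saddle point above the reactant at each level? How far does that number differ from level to level? And where does the product lie at each level?

I take the shifts in turn. I begin with the level that differs from the geometry's own in its basis set alone. Going from B3LYP-D3(BJ)/def2-SVP to B3LYP-D3(BJ)/6-31G(d)//B3LYP-D3(BJ)/def2-SVP, in electronic energy in the gas phase, moves the barrier, counted from the reactant at its lowest located minimum, by 0.3 kcal/mol: the two values count as about the same.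

Three levels remain, and each differs from the geometry's own in both functional and basis set. Here is the first of the three. Going from B3LYP-D3(BJ)/def2-SVP to M06-2X/def2-TZVP//B3LYP-D3(BJ)/def2-SVP, in electronic energy in the gas phase, raises the barrier, counted from the reactant at its lowest located minimum, by 2.5 kcal/mol.

I go on to the second. Going from B3LYP-D3(BJ)/def2-SVP to ωB97M-V/def2-TZVP//B3LYP-D3(BJ)/def2-SVP, in electronic energy in the gas phase, moves the barrier, counted from the reactant at its lowest located minimum, by 0.8 kcal/mol: the two values count as about the same.

Now the third. Going from B3LYP-D3(BJ)/def2-SVP to ωB97X-D/6-311+G(d,p)//B3LYP-D3(BJ)/def2-SVP, in electronic energy in the gas phase, moves the barrier, counted from the reactant at its lowest located minimum, by 0.5 kcal/mol: the two values count as about the same.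

With the shifts settled, I turn to the barriers themselves, in the same order of levels, the geometry's own level in front. Keeping the structures of the saddle point and of the minima on both sides as B3LYP-D3(BJ)/def2-SVP gave them, the barrier in electronic energy above the reactant at its lowest located minimum in the gas phase is 44.9 kcal/mol at B3LYP-D3(BJ)/def2-SVP, 44.6 kcal/mol at B3LYP-D3(BJ)/6-31G(d), 47.4 kcal/mol at M06-2X/def2-TZVP, 44.1 kcal/mol at ωB97M-V/def2-TZVP and 44.4 kcal/mol at ωB97X-D/6-311+G(d,p).

That leaves the product end of the path, taken in the same order. The geometry's own level gives a reaction energy of -21.7 kcal/mol at B3LYP-D3(BJ)/def2-SVP in the gas phase, in electronic energy, between the reactant and the product, each at its lowest located minimum. I write down the next entry, a reaction energy of -20.5 kcal/mol at B3LYP-D3(BJ)/6-31G(d)//B3LYP-D3(BJ)/def2-SVP in the gas phase, in electronic energy, between the reactant and the product, each at its lowest located minimum. Then comes a reaction energy of -20.4 kcal/mol at M06-2X/def2-TZVP//B3LYP-D3(BJ)/def2-SVP in the gas phase, in electronic energy, between the reactant and the product, each at its lowest located minimum. Next stands a reaction energy of -21.0 kcal/mol at ωB97M-V/def2-TZVP//B3LYP-D3(BJ)/def2-SVP in the gas phase, in electronic energy, between the reactant and the product, each at its lowest located minimum. The last level gives a reaction energy of -23.2 kcal/mol at ωB97X-D/6-311+G(d,p)//B3LYP-D3(BJ)/def2-SVP in the gas phase, in electronic energy, between the reactant and the product, each at its lowest located minimum.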